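`[CH2:2]=[N+:5]=[N-:3].COC(OC)[CH:4]=[C:1](C)C>>COC(OC)[C@@H:4]1[CH2:2][N:5]=[N:3][C:1]1(C)C`

`[CH2:2]=[N+:5]=[N-:3].CC(C)(C)[CH:4]=[C:1](C)C>>CC(C)(C)[C@@H:4]1[CH2:2][N:5]=[N:3][C:1]1(C)C`

Each of the two reactions drawn here, read from left to right, is a 1,3-dipolar cycloaddition of a diazo compound to an alkene.

One group is swapped between the two drawings: on C4, the dimethoxymethyl member carries a carbon with one hydrogen and two methoxy groups, and the tert-butyl member carries a carbon with three methyl groups. Everything else is the same. The partner in both reactions is diazomethane, a chain of three atoms: the carbon C2 with its two hydrogens, the central nitrogen N5 with a formal plus charge, and the end nitrogen N3 with a formal minus charge. The other molecule is an alkene with the double bond C4-C1. C4 has one hydrogen besides the swapped group, and C1 has two methyl groups. Two new bonds form in each reaction: C2-C4 and N3-C1. C2-N5 drops to a single bond, C4-C1 drops to a single bond, and no bond breaks outright. The swapped group thus stands on an atom that gains a bond. Each product is a ring of five atoms, C4, C2, N5, N3 and C1, with a nitrogen-nitrogen double bond and no formal charges. C1 keeps its two methyl groups, and C4 keeps its hydrogen and the swapped group.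

Gaps of 1.0 kcal/mol or less are left uncalled; either member's barrier starts from the separated molecules; electronic energy and the gas phase apply to every barrier here; the energies at both levels rest on the geometries optimised at B3LYP-D3(BJ)/def2-SVP.

The dimethoxymethyl member comes to a barrier of 13.8 kcal/mol at B3LYP-D3(BJ)/def2-SVP, the tert-butyl member to one of 16.0 kcal/mol; the dimethoxymethyl member's is the lower by 2.2 kcal/mol.

The barriers at ωB97M-V/def2-TZVP are 17.7 kcal/mol for the dimethoxymethyl member and 19.9 kcal/mol for the tert-butyl member: the dimethoxymethyl member has the lower barrier, by 2.2 kcal/mol.

Set against B3LYP-D3(BJ)/def2-SVP, ωB97M-V/def2-TZVP moves the dimethoxymethyl member's barrier by +3.9 kcal/mol and the tert-butyl member's by +3.9 kcal/mol: taken as the tert-butyl member's barrier less the dimethoxymethyl member's, the gap is +2.2 kcal/mol before the change and after, the same to the tenth.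

Among 144 counted pairs that 164 reactions of the class form, by size, the median move is 3.6 kcal/mol for a barrier and 0.4 kcal/mol for a gap, and eight gaps of ten move by 0.7 kcal/mol or less; taken over the 120 pairs whose gap is called at B3LYP-D3(BJ)/def2-SVP: the same order at ωB97M-V/def2-TZVP in 115, the other order in none, too close to call in 5; this pair is one of those counted.

When a further pair of the class is taken up, the gap at ωB97M-V/def2-TZVP is estimated as the gap at B3LYP-D3(BJ)/def2-SVP, plus or minus 0.7 kcal/mol in eight cases of ten; against a gap's 0.4 kcal/mol, a barrier's own median move is 3.6 kcal/mol: twice as much or more; the 0.7 kcal/mol comes from the spread of the gaps' moves and says nothing of the error of either level.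

Worked on this pair: a move of 0.0 kcal/mol, within the allowance of 0.7 kcal/mol; the order of the two holds, with the dimethoxymethyl member the lower at B3LYP-D3(BJ)/def2-SVP as at ωB97M-V/def2-TZVP.

How often such an estimate holds was counted on some computed cases of the class; for further cases it may hold less often.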